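`c1ccc([C:3]#[N+:2][CH2-:7])cc1.c1coc(C[C:9]#[CH:1])n1`

How high is the barrier of the step below, and what does that number stand for?

In one molecule the phenyl group sits on C3, C3 is triple-bonded to N2, and N2, with a formal positive charge, is joined to C7, a methylene end with a formal negative charge. In the other molecule C1 is the terminal alkyne carbon, and C9, triple-bonded to C1, bears a methylene link to the oxazole ring. The reaction as drawn is `c1ccc([C:3]#[N+:2][CH2-:7])cc1.c1coc(C[C:9]#[CH:1])n1>>c1ccc([C:3]2=[N:2][CH2:7][C:9](Cc3ncco3)=[CH:1]2)cc1`. The new bonds are C3-C1 and C7-C9. The product as drawn contains a five-membered ring with one nitrogen. As drawn, from left to right, this step is a 1,3-dipolar cycloaddition of a nitrile ylide to an alkyne.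

From the structures the alkyne would behave as a plain monosubstituted acetylene, with the oxazolylmethyl group as a saturated spacer. The forecaster expected a barrier to remain, since the triple bond must bend and the linear ylide must fold. The forecaster reasoned that two strong sigma bonds would replace one alkyne pi bond and the ylide pi system, and that the charge separation would be quenched. The step should then run strongly downhill.

Here the level is ωB97M-V/def2-TZVP//B3LYP-D3(BJ)/def2-SVP in the gas phase, energies are told in electronic energy and a barrier is measured from the separated molecules, save where something else is named. The calculation assigns the step a 7.6 kcal/mol barrier at ωB97M-V/def2-TZVP//B3LYP-D3(BJ)/def2-SVP in the gas phase, in electronic energy, above the separated molecules. The blind forecast of 9.0 kcal/mol for the barrier in electronic energy above the separated molecules at ωB97M-V/def2-TZVP//B3LYP-D3(BJ)/def2-SVP in the gas phase proved 1.4 kcal/mol too high, which counts as a hit.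

Zero-point energy comes first, with an 8.5 kcal/mol barrier at ωB97M-V/def2-TZVP//B3LYP-D3(BJ)/def2-SVP in the gas phase, in electronic energy with zero-point energy, above the separated molecules. Enthalpy comes next, with an 8.3 kcal/mol barrier at ωB97M-V/def2-TZVP//B3LYP-D3(BJ)/def2-SVP in the gas phase, in enthalpy, above the separated molecules. Free energy in its harmonic form gives a 19.7 kcal/mol barrier at ωB97M-V/def2-TZVP//B3LYP-D3(BJ)/def2-SVP in the gas phase, in free energy (harmonic, 1 atm), above the separated molecules. The treatment of low modes after Grimme gives each vibration an entropy between that of a harmonic oscillator and that of a free rotor, closer to the rotor the softer the vibration, while zero-point energy and enthalpy stay harmonic. With that treatment the figure is a 21.6 kcal/mol barrier at ωB97M-V/def2-TZVP//B3LYP-D3(BJ)/def2-SVP in the gas phase, in free energy (low modes after Grimme, 1 atm), above the separated molecules. A second standard state gives a 17.8 kcal/mol barrier at ωB97M-V/def2-TZVP//B3LYP-D3(BJ)/def2-SVP in the gas phase, in free energy (harmonic, 1 M), above the separated molecules. Under that standard state the low-mode treatment gives a 19.7 kcal/mol barrier at ωB97M-V/def2-TZVP//B3LYP-D3(BJ)/def2-SVP in the gas phase, in free energy (low modes after Grimme, 1 M), above the separated molecules.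

The geometries now stay fixed while the level varies. The barrier in electronic energy above the separated molecules in the gas phase, always with the saddle point and the minima on both sides as optimised at B3LYP-D3(BJ)/def2-SVP, comes to 4.3 kcal/mol at B3LYP-D3(BJ)/def2-SVP, 6.5 kcal/mol at B3LYP-D3(BJ)/def2-TZVP, 7.9 kcal/mol at ωB97X-D/6-311+G(d,p), 8.7 kcal/mol at ωB97X-D/def2-TZVP and 7.6 kcal/mol at ωB97M-V/def2-TZVP. Taken one at a time, in electronic energy in the gas phase, the change from B3LYP-D3(BJ)/def2-SVP to B3LYP-D3(BJ)/def2-TZVP//B3LYP-D3(BJ)/def2-SVP raises the barrier, counted from the separated molecules, by 2.2 kcal/mol. Next, in electronic energy in the gas phase, the change from B3LYP-D3(BJ)/def2-SVP to ωB97X-D/6-311+G(d,p)//B3LYP-D3(BJ)/def2-SVP raises the barrier, counted from the separated molecules, by 3.6 kcal/mol. Last, in electronic energy in the gas phase, the change from B3LYP-D3(BJ)/def2-SVP to ωB97X-D/def2-TZVP//B3LYP-D3(BJ)/def2-SVP raises the barrier, counted from the separated molecules, by 4.4 kcal/mol.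

What remains is where the step leads. The step ends with a reaction energy of -93.0 kcal/mol at ωB97M-V/def2-TZVP//B3LYP-D3(BJ)/def2-SVP in the gas phase, in electronic energy, between the minima at the two ends of the path. The geometry's own level has a reaction energy of -89.1 kcal/mol at B3LYP-D3(BJ)/def2-SVP in the gas phase, in electronic energy, between the minima at the two ends of the path. The last figure is a reaction energy of -97.8 kcal/mol at ωB97M-V/def2-TZVP//B3LYP-D3(BJ)/def2-SVP in the gas phase, in electronic energy, between the separate, relaxed molecules of the two sides. The blind forecast of -65.0 kcal/mol for the reaction energy in electronic energy between the separate, relaxed molecules of the two sides at ωB97M-V/def2-TZVP//B3LYP-D3(BJ)/def2-SVP in the gas phase proved 32.8 kcal/mol too high.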